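`CC(=O)[CH:4]=[N+:3]=[N-:1].CC(C)(C)C[C:6]#[CH:7]`

How far does the barrier of this step differ from one level of theory to another?

The bonds to make are C4-C7 and N1-C6, as drawn in `CC(=O)[CH:4]=[N+:3]=[N-:1].CC(C)(C)C[C:6]#[CH:7]>>CC(=O)[C@@H:4]1[N:3]=[N:1][C:6](CC(C)(C)C)=[CH:7]1`. C4-N3 drops to a single bond, and C7-C6, the triple bond of the alkyne, drops to a double bond. The ring of the product has five atoms, C4, N3, N1, C6 and C7; C4 carries the acetyl group and C6 the neopentyl group. As drawn, from left to right, this step is a 1,3-dipolar cycloaddition of a diazo compound to an alkyne.

At the saddle point the reacting atoms form a ring of five atoms. That saddle point and the minima on both sides were optimised at B3LYP-D3(BJ)/def2-SVP, and every other level here is a single point on those geometries. Two questions are open. How high is the barrier at the level of the geometries, and what shift does each other level bring?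

Unless something else is named, an energy here is an electronic energy at B3LYP-D3(BJ)/def2-SVP in the gas phase and a barrier is counted from the separated molecules. For this step the calculation gives a 15.0 kcal/mol barrier in electronic energy above the separated molecules at B3LYP-D3(BJ)/def2-SVP in the gas phase. The step as a whole carries a -46.5 kcal/mol reaction energy in electronic energy between the separate, relaxed molecules of the two sides at B3LYP-D3(BJ)/def2-SVP in the gas phase.

Now change the basis set alone. The step then shows a 17.6 kcal/mol barrier in electronic energy above the separated molecules at B3LYP-D3(BJ)/def2-TZVP//B3LYP-D3(BJ)/def2-SVP in the gas phase. What does the reaction energy come to there? It stands as a -40.1 kcal/mol reaction energy in electronic energy between the separate, relaxed molecules of the two sides at B3LYP-D3(BJ)/def2-TZVP//B3LYP-D3(BJ)/def2-SVP in the gas phase. Going from B3LYP-D3(BJ)/def2-SVP to B3LYP-D3(BJ)/def2-TZVP//B3LYP-D3(BJ)/def2-SVP, in electronic energy in the gas phase, raises the barrier, counted from the separated molecules, by 2.6 kcal/mol.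

Another basis set comes next, with a 13.3 kcal/mol barrier in electronic energy above the separated molecules at B3LYP-D3(BJ)/6-31G(d)//B3LYP-D3(BJ)/def2-SVP in the gas phase. For the whole step this level has a -49.5 kcal/mol reaction energy in electronic energy between the separate, relaxed molecules of the two sides at B3LYP-D3(BJ)/6-31G(d)//B3LYP-D3(BJ)/def2-SVP in the gas phase. Going from B3LYP-D3(BJ)/def2-SVP to B3LYP-D3(BJ)/6-31G(d)//B3LYP-D3(BJ)/def2-SVP, in electronic energy in the gas phase, lowers the barrier, counted from the separated molecules, by 1.7 kcal/mol.

The next level leaves out the dispersion term and keeps that basis set. Here the step has a 20.0 kcal/mol barrier in electronic energy above the separated molecules at B3LYP/6-31G(d)//B3LYP-D3(BJ)/def2-SVP in the gas phase. Its reaction energy appears as a -42.5 kcal/mol reaction energy in electronic energy between the separate, relaxed molecules of the two sides at B3LYP/6-31G(d)//B3LYP-D3(BJ)/def2-SVP in the gas phase. Going from B3LYP-D3(BJ)/def2-SVP to B3LYP/6-31G(d)//B3LYP-D3(BJ)/def2-SVP, in electronic energy in the gas phase, raises the barrier, counted from the separated molecules, by 5.0 kcal/mol.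

Two other functionals remain, and each brings the same two questions. The first yields an 18.4 kcal/mol barrier in electronic energy above the separated molecules at ωB97M-V/def2-TZVP//B3LYP-D3(BJ)/def2-SVP in the gas phase. Alongside it stands a -48.6 kcal/mol reaction energy in electronic energy between the separate, relaxed molecules of the two sides at ωB97M-V/def2-TZVP//B3LYP-D3(BJ)/def2-SVP in the gas phase. Going from B3LYP-D3(BJ)/def2-SVP to ωB97M-V/def2-TZVP//B3LYP-D3(BJ)/def2-SVP, in electronic energy in the gas phase, raises the barrier, counted from the separated molecules, by 3.4 kcal/mol.

The second yields a 20.8 kcal/mol barrier in electronic energy above the separated molecules at ωB97X-D/def2-TZVP//B3LYP-D3(BJ)/def2-SVP in the gas phase. With it comes a -46.8 kcal/mol reaction energy in electronic energy between the separate, relaxed molecules of the two sides at ωB97X-D/def2-TZVP//B3LYP-D3(BJ)/def2-SVP in the gas phase. Going from B3LYP-D3(BJ)/def2-SVP to ωB97X-D/def2-TZVP//B3LYP-D3(BJ)/def2-SVP, in electronic energy in the gas phase, raises the barrier, counted from the separated molecules, by 5.8 kcal/mol.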